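`Br[c:6]1[cH:4][cH:5]o[cH:1]1.O=C1C=C(F)C(=O)[CH:8]=[CH:2]1`

Six atoms carry every change of bonding in this step: C5, C4, C6 and C1 of the furan ring, C8 and C2 of the quinone ring. At the saddle point these reacting atoms form a ring of six, and the approach is exo.

Which molecules bring these atoms? The diene is `Br[c:6]1[cH:4][cH:5]o[cH:1]1`, with bromine on C6 and the ring oxygen between C5 and C1. Its partner is `O=C1C=C(F)C(=O)[CH:8]=[CH:2]1`, where C8 and C2 are the two carbons of the double bond that bears no fluorine.

What has to happen between them? C5-C2 forms and C1-C8 forms. Inside the furan, C5-C4 drops to a single bond and C6-C1 drops to a single bond, while C4-C6 rises to a double bond. C2-C8 drops to a single bond. The result is `O=C1C=C(F)C(=O)[C@@H:8]2[C@@H:1]3O[C@@H:5]([CH:4]=[C:6]3Br)[C@H:2]12`, in which the oxygen bridges C1 and C5 and the bromine stays on C6.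

Where do the geometries come from? The saddle point and the minima on both sides were optimised at B3LYP-D3(BJ)/def2-SVP in the gas phase; every other level is a single point on those structures. As for the convention, what follows is electronic energy at B3LYP-D3(BJ)/def2-SVP in the gas phase wherever nothing else is named, with each barrier counted from the separated molecules.

How far does the barrier of this step differ between these levels? Which way does each shift go?

Keep the name of the method and take the other basis set: in electronic energy in the gas phase, the change from B3LYP-D3(BJ)/def2-SVP to B3LYP-D3(BJ)/def2-TZVP//B3LYP-D3(BJ)/def2-SVP raises the barrier, counted from the separated molecules, by 3.7 kcal/mol.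

Next in line is a second hybrid method. Here, in electronic energy in the gas phase, the change from B3LYP-D3(BJ)/def2-SVP to PBE0-D3(BJ)/def2-TZVP//B3LYP-D3(BJ)/def2-SVP lowers the barrier, counted from the separated molecules, by 1.6 kcal/mol.

One level remains. For it, in electronic energy in the gas phase, the change from B3LYP-D3(BJ)/def2-SVP to ωB97M-V/def2-TZVP//B3LYP-D3(BJ)/def2-SVP raises the barrier, counted from the separated molecules, by 2.7 kcal/mol.

How high, then, is the barrier itself at each level? In the same order of levels, the barrier in electronic energy above the separated molecules in the gas phase, always with the saddle point and the minima on both sides as optimised at B3LYP-D3(BJ)/def2-SVP, comes to 11.4 kcal/mol at B3LYP-D3(BJ)/def2-SVP, 15.2 kcal/mol at B3LYP-D3(BJ)/def2-TZVP, 9.8 kcal/mol at PBE0-D3(BJ)/def2-TZVP and 14.1 kcal/mol at ωB97M-V/def2-TZVP.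

What does the step give back once both new bonds are closed? At the level of the geometries the calculation finds a -9.5 kcal/mol reaction energy in electronic energy between the separate, relaxed molecules of the two sides at B3LYP-D3(BJ)/def2-SVP in the gas phase. The single points on the same structures yield a -5.3 kcal/mol reaction energy in electronic energy between the separate, relaxed molecules of the two sides at B3LYP-D3(BJ)/def2-TZVP//B3LYP-D3(BJ)/def2-SVP in the gas phase. After that comes a -15.7 kcal/mol reaction energy in electronic energy between the separate, relaxed molecules of the two sides at PBE0-D3(BJ)/def2-TZVP//B3LYP-D3(BJ)/def2-SVP in the gas phase. The series ends with a -14.7 kcal/mol reaction energy in electronic energy between the separate, relaxed molecules of the two sides at ωB97M-V/def2-TZVP//B3LYP-D3(BJ)/def2-SVP in the gas phase.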